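The ring of atoms in which the bonds change is assembled from two molecules: `[CH:7]#[N+:3][NH-:6].c1coc([C:5]#[N:2])n1>>c1coc(-[c:5]2[nH:6][n:3][cH:7][n:2]2)n1`.

As drawn, from left to right, this step is a 1,3-dipolar cycloaddition of a nitrile imine to a nitrile.

Which atoms make up that ring? At the saddle point five reacting atoms form it: C7, N3 and N6 from the first molecule, C5 and N2 from the second.

What is each molecule? The first, `[CH:7]#[N+:3][NH-:6]`, is a chain of three heavy atoms. C7 carries one hydrogen and a triple bond to N3; N3 carries the formal positive charge and a single bond to N6; N6 carries one hydrogen and the formal negative charge. The second, `[N:2]#[C:5]c1ncco1`, is an oxazole ring with a cyano group on the ring carbon between its oxygen and its nitrogen. C5 is the cyano carbon and N2 the cyano nitrogen.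

Which bonds form? Two: C7-N2 and N6-C5, each a new bond between the two molecules. Neither C7-N3 nor N2-C5 remains a triple bond.

What is new in the product, `[cH:7]1[n:3][nH:6][c:5](-c2ncco2)[n:2]1`? It holds a new five-membered ring of two carbons and three nitrogens, and it carries no formal charge. The oxazole ring stands on C5, C7 and N6 each bear one hydrogen, and N2 and N3 bear none.

The two barriers are taken from the separated molecules; one level serves throughout, B3LYP-D3(BJ)/def2-SVP, for geometries and harmonic frequencies too; free energies are for ideal gases at 1 atm each, 298.15 K; in this class two molecules meet at the saddle point. Zero-point energy, thermal enthalpy and entropy all change on the way up; the first two changes, and minus the temperature times the third, make the electronic barrier a free energy of activation. This step's barrier: 4.2 kcal/mol in electronic energy, 16.7 kcal/mol in free energy; the correction is +12.5 kcal/mol. Taken alone the entropy term amounts to +11.9 kcal/mol; joining two freely moving molecules into one unit at the saddle point trades translation and rotation for vibration. 39 of this class's steps give a median correction of +13.2 kcal/mol; their middle four fifths span +12.2 kcal/mol to +14.0 kcal/mol; the step told here lies inside that range. On a further step of the class add 13.2 kcal/mol to the electronic barrier and keep a margin of 1.0 kcal/mol: that held in at least four of five counted steps. Here: 4.2 kcal/mol plus 13.2 kcal/mol makes 17.4 kcal/mol, against 16.7 kcal/mol computed: 0.7 kcal/mol apart, inside the margin.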